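Question: which bonds does the step `Cl[C:8]#[N+:2][O-:9].CCS(=O)(=O)[C:5]#[N:6]>>CCS(=O)(=O)[c:5]1[o:9][n:2][c:8](Cl)[n:6]1` make and which does it change, and where does this step stand in its class? The step drawn here, read from left to right, is a 1,3-dipolar cycloaddition of a nitrile oxide to a nitrile. Two bonds have to be made, C8-N6 and O9-C5, and each joins an atom of one reactant to an atom of the other. C8-N2 drops from a triple bond to a bond of the new ring, and N6-C5 drops in the same way. The nitrile oxide `Cl[C:8]#[N+:2][O-:9]` has chlorine on C8, a triple bond from C8 to N2, and O9 on N2; N2 carries the formal positive charge and O9 the formal negative charge. The nitrile `CCS(=O)(=O)[C:5]#[N:6]` has C5 triple-bonded to N6, and C5 carries the sulfonyl group, whose sulfur holds two oxygens and an ethyl group. The product `CCS(=O)(=O)[c:5]1[o:9][n:2][c:8](Cl)[n:6]1` is a five-membered oxadiazole ring with no formal charges. In it C8 lies between N2 and N6 and bears the chlorine, while C5 lies between N6 and O9 and bears the ethylsulfonyl group. The ring oxygen O9 is bonded to N2 and C5, and N6 carries no substituent. By reaction energy is meant the difference between the separate, relaxed molecules of the two sides; one set of geometries, optimised at B3LYP-D3(BJ)/def2-SVP, serves both levels; the comparison is of electronic energies in the gas phase. For this step the calculation gives a reaction energy of -65.9 kcal/mol at M06-2X/def2-TZVP and of -70.1 kcal/mol at ωB97M-V/def2-TZVP; that is a shift of -4.2 kcal/mol. Among the 66 steps counted for this class, the shift has a median of -3.9 kcal/mol, eight of ten from -4.5 kcal/mol to -2.7 kcal/mol; this step is among those counted and lies inside that span. As to a further step of the class, the class's rule gives that step's reaction energy at ωB97M-V/def2-TZVP as the one at M06-2X/def2-TZVP less 3.9 kcal/mol, give or take 1.2 kcal/mol, that span's farthest reach from its median; the margin tells how well the one level can stand in for the other in this class, not how accurate either is. This step by the rule: -65.9 kcal/mol less 3.9 kcal/mol comes to -69.8 kcal/mol; the calculation at ωB97M-V/def2-TZVP has -70.1 kcal/mol; the two values lie 0.3 kcal/mol apart, inside the margin.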